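I start with the drawing: `O=C(C(F)(F)F)/[CH:7]=[S+:4]/[O-:2].c1coc(C[C:5]#[CH:3])n1>>O=C(C(F)(F)F)[C@@H:7]1[S:4][O:2][CH:3]=[C:5]1Cc1ncco1`. C7 holds one hydrogen and a carbonyl group, and that carbonyl carbon carries a trifluoromethyl group. S4 sits between C7 and O2. S4 bears the formal plus charge and O2 the formal minus charge. On the other partner, C3 is the alkyne end with its hydrogen. C5 is the inner alkyne carbon and carries a methylene group. That methylene group leads to a ring of five atoms with one oxygen and one nitrogen in it.

Now I read the bonds off the two sides. C7-C5 forms. O2-C3 forms. Those two new bonds close a ring made of C7, S4, O2, C3 and C5. C7-S4 drops to a single bond. C5-C3 is a triple bond on the left and a double bond on the right.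

The step drawn here, read from left to right, is a 1,3-dipolar cycloaddition of a sulfine (a thiocarbonyl oxide) to an alkyne. This sulfine has two forms, and this step starts from the one with the larger group on carbon across from the oxygen; its barrier and reaction energy count from that form alone.

At the transition state the reacting atoms form a ring of five atoms. What is open? How high does that saddle point stand? One saddle point can carry several correct numbers, so which one am I quoting? How far apart do those numbers lie?

I fix the convention now. Unless something else is named, an energy here is an electronic energy at ωB97M-V/def2-TZVP on geometries from B3LYP-D3(BJ)/def2-SVP in the gas phase and a barrier is counted from the separated molecules. I take the bare electronic energy as my starting point: the calculation finds a 20.5 kcal/mol barrier above the separated molecules, in electronic energy at ωB97M-V/def2-TZVP//B3LYP-D3(BJ)/def2-SVP in the gas phase.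

Now I go through the kinds of energy one at a time. Zero-point energy is the vibrational energy that a molecule keeps even in its lowest vibrational state. With that term in, I reach a 21.9 kcal/mol barrier above the separated molecules, in electronic energy with zero-point energy at ωB97M-V/def2-TZVP//B3LYP-D3(BJ)/def2-SVP in the gas phase. Enthalpy is my next stop, and there I have a 21.1 kcal/mol barrier above the separated molecules, in enthalpy at ωB97M-V/def2-TZVP//B3LYP-D3(BJ)/def2-SVP in the gas phase. Free energy comes next, and I write down a 37.1 kcal/mol barrier above the separated molecules, in free energy (harmonic, 1 atm) at ωB97M-V/def2-TZVP//B3LYP-D3(BJ)/def2-SVP in the gas phase. I stay with free energy and switch to the low-mode treatment, which brings a 37.2 kcal/mol barrier above the separated molecules, in free energy (low modes after Grimme, 1 atm) at ωB97M-V/def2-TZVP//B3LYP-D3(BJ)/def2-SVP in the gas phase.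

The standard state is the remaining item. The harmonic treatment there comes to a 35.3 kcal/mol barrier above the separated molecules, in free energy (harmonic, 1 M) at ωB97M-V/def2-TZVP//B3LYP-D3(BJ)/def2-SVP in the gas phase. The low-mode treatment there stands at a 35.3 kcal/mol barrier above the separated molecules, in free energy (low modes after Grimme, 1 M) at ωB97M-V/def2-TZVP//B3LYP-D3(BJ)/def2-SVP in the gas phase.

That leaves the end of the step, the closed ring. The path has a reaction energy that comes to -54.7 kcal/mol between the minima at the two ends of the path, in electronic energy at B3LYP-D3(BJ)/def2-SVP in the gas phase. I note a reaction energy that comes to -46.6 kcal/mol between the minima at the two ends of the path, in electronic energy at ωB97M-V/def2-TZVP//B3LYP-D3(BJ)/def2-SVP in the gas phase.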